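Which groups sit on or next to the reacting atoms in `CC[C:1](C)=[C:7]=O.COC(C)=[C:4]=[O:3]>>CC[C@:1]1(C)[C:7](=O)[O:3]/[C:4]1=C(\C)OC`? The ketene `CC[C:1](C)=[C:7]=O` carries an ethyl group and a methyl group on C1, and C1 is double-bonded to C7, the carbon that holds this ketene's oxygen. The ketene `COC(C)=[C:4]=[O:3]` has C4 double-bonded to O3, and the carbon next to C4 carries a methoxy group and a methyl group.

The step drawn here, read from left to right, is a [2+2] cycloaddition of two ketenes to a 4-alkylidene beta-lactone (the diketene type).

Which new bonds join the two molecules? Two bonds form. C1-C4 forms between the carbon bearing the ethyl group and the carbon of the other ketene that holds O3. C7-O3 forms between the oxygen-bearing carbon of the ethyl ketene and the oxygen of the methoxy ketene. Each ketene therefore gives two adjacent atoms to the new connection: C1 and C7 from one, C4 and O3 from the other.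

Which existing bonds change their order? C1-C7 drops to a single bond, and C4-O3 drops to a single bond. The double bond from C7 to its own oxygen is drawn on both sides of the reaction, and so is the double bond from C4 to the carbon with the methoxy group.

What is new in the product? It holds a four-membered ring with one oxygen atom in it. C1 now bears the ethyl group, the methyl group, C7 and C4, and a defined configuration is drawn there. C7 is now a lactone carbonyl carbon bound to O3, and C4 bears O3 and the exocyclic double bond.

The geometries come from B3LYP-D3(BJ)/def2-SVP; the barriers, electronic energies in the gas phase, count from the separated molecules. +4.2 kcal/mol: by so much this step's barrier moves from B3LYP-D3(BJ)/def2-SVP, 8.4 kcal/mol, to B3LYP-D3(BJ)/def2-TZVP, 12.6 kcal/mol. Over 266 steps of the class, computed alike, that change has a median of +2.5 kcal/mol; its middle eight tenths run from +1.2 kcal/mol to +3.4 kcal/mol: this step lies over the upper end of that span. A next step of this class computed alike: its barrier at B3LYP-D3(BJ)/def2-SVP plus the class's median, give or take 1.3 kcal/mol, is what to expect at B3LYP-D3(BJ)/def2-TZVP: it held in eight of ten or more of these steps. This step's own sum, 10.9 kcal/mol, misses its barrier at B3LYP-D3(BJ)/def2-TZVP by 1.7 kcal/mol: more than the allowance.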